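Student: Which bonds change in this step, and what sits at the atoms that react?

Tutor: Start with the groups in the drawing, `FC(F)(F)[C:7]#[N+:2][O-:3].CO/[CH:8]=[CH:9]/C#N>>CO[C@@H:8]1[C:7](C(F)(F)F)=[N:2][O:3][C@H:9]1C#N`: a trifluoromethyl group sits on C7, a methoxy group on C8 and a cyano group on C9. As drawn, from left to right, this step is a 1,3-dipolar cycloaddition of a nitrile oxide to an alkene. The left side holds two molecules. Trifluoroacetonitrile oxide, `[O-:3][N+:2]#[C:7]C(F)(F)F`, has C7 triple-bonded to N2, with a formal plus charge on N2 and a formal minus charge on O3. The alkene `CO/[CH:8]=[CH:9]/C#N` has its methoxy and cyano groups drawn trans across the C8-C9 double bond, and each alkene carbon holds one hydrogen. The right side holds one molecule, `CO[C@@H:8]1[C:7](C(F)(F)F)=[N:2][O:3][C@H:9]1C#N`, an isoxazoline: a five-membered ring of O3, N2, C7, C8 and C9 with no formal charges. Two bonds are new: C7-C8 forms between the nitrile oxide carbon and the methoxy-bearing carbon, and O3-C9 forms between the oxygen and the cyano-bearing carbon. C8-C9 drops to a single bond. C7-N2, triple on the left, is drawn double on the right. No pair of atoms loses its bond altogether. C8 and C9 are drawn as stereocentres in the ring, each with its hydrogen and its group.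

The energies are electronic, in the gas phase; one set of geometries, optimised at B3LYP-D3(BJ)/def2-SVP, serves both levels; a reaction energy is the difference between the separate, relaxed molecules of the two sides. At M06-2X/def2-TZVP this step's reaction energy is -37.1 kcal/mol; at ωB97M-V/def2-TZVP it is -40.8 kcal/mol; the shift is -3.7 kcal/mol. Over 1,539 counted steps of this class, the shift has a median of -4.3 kcal/mol, eight of ten from -5.1 kcal/mol to -3.3 kcal/mol; among those counted, this step lies inside that span. For a further step in this class, its reaction energy at M06-2X/def2-TZVP less 4.3 kcal/mol stands for the one at ωB97M-V/def2-TZVP, allowing 1.0 kcal/mol, as far as that span reaches from the median; it is the shift's spread that the margin measures: how near either level comes to the true value is another matter. On this step: -37.1 kcal/mol less 4.3 kcal/mol gives -41.4 kcal/mol, where ωB97M-V/def2-TZVP gives -40.8 kcal/mol; 0.6 kcal/mol apart, inside the margin.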